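To be broken in `CN(C)C(=O)[C@@:7]1(C)[CH2:8][C:6](=O)[N:3]1C>>CN(C)C(=O)[C:7](C)=[CH2:8].C[N:3]=[C:6]=O`: C8-C6 and C7-N3. Nothing is made between atoms that were apart. What gets made is bond order: C8-C7 rises to a double bond, and N3-C6 rises to a double bond. The reactant has a four-membered ring. In it, C7 carries a methyl group and the dimethylamide group, N3 carries a methyl group, C6 is the ring carbonyl carbon and C8 is the ring methylene. As drawn, from left to right, this step is a [2+2] cycloreversion of a beta-lactam to an alkene and an isocyanate.

The saddle point and the minima on both sides were optimised at B3LYP-D3(BJ)/def2-SVP, and every other level in these notes is a single point on those structures. Open questions: how high is the saddle point, what is the reaction energy, and how far do these numbers differ from level to level?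

Energies are given in electronic energy at B3LYP-D3(BJ)/def2-SVP in the gas phase and a barrier is counted from the reactant at its lowest located minimum, unless something else is named. At the geometry's own level, the calculation puts the step at a 52.1 kcal/mol barrier in electronic energy above the reactant at its lowest located minimum at B3LYP-D3(BJ)/def2-SVP in the gas phase. Beside it stands a reaction energy that comes to 18.9 kcal/mol in electronic energy between the separate, relaxed molecules of the two sides at B3LYP-D3(BJ)/def2-SVP in the gas phase.

Now the same functional family and basis set once more. This single point yields a 52.5 kcal/mol barrier in electronic energy above the reactant at its lowest located minimum at B3LYP/def2-SVP//B3LYP-D3(BJ)/def2-SVP in the gas phase. For the two sides of the step, it has a reaction energy that comes to 11.6 kcal/mol in electronic energy between the separate, relaxed molecules of the two sides at B3LYP/def2-SVP//B3LYP-D3(BJ)/def2-SVP in the gas phase. In electronic energy in the gas phase, the change from B3LYP-D3(BJ)/def2-SVP to B3LYP/def2-SVP//B3LYP-D3(BJ)/def2-SVP moves the barrier, counted from the reactant at its lowest located minimum, by 0.4 kcal/mol: the two values count as about the same.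

Next the basis set stays and the functional changes. Those structures then carry a 58.3 kcal/mol barrier in electronic energy above the reactant at its lowest located minimum at PBE0-D3(BJ)/def2-SVP//B3LYP-D3(BJ)/def2-SVP in the gas phase. The two sides come out with a reaction energy that comes to 27.5 kcal/mol in electronic energy between the separate, relaxed molecules of the two sides at PBE0-D3(BJ)/def2-SVP//B3LYP-D3(BJ)/def2-SVP in the gas phase. In electronic energy in the gas phase, the change from B3LYP-D3(BJ)/def2-SVP to PBE0-D3(BJ)/def2-SVP//B3LYP-D3(BJ)/def2-SVP raises the barrier, counted from the reactant at its lowest located minimum, by 6.2 kcal/mol.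

Same basis set again, another functional. The step now shows a 61.6 kcal/mol barrier in electronic energy above the reactant at its lowest located minimum at ωB97X-D/def2-SVP//B3LYP-D3(BJ)/def2-SVP in the gas phase. Next to that comes a reaction energy that comes to 25.3 kcal/mol in electronic energy between the separate, relaxed molecules of the two sides at ωB97X-D/def2-SVP//B3LYP-D3(BJ)/def2-SVP in the gas phase. In electronic energy in the gas phase, the change from B3LYP-D3(BJ)/def2-SVP to ωB97X-D/def2-SVP//B3LYP-D3(BJ)/def2-SVP raises the barrier, counted from the reactant at its lowest located minimum, by 9.5 kcal/mol.

Then that functional stays and the basis set changes. For the saddle point, this gives a 56.4 kcal/mol barrier in electronic energy above the reactant at its lowest located minimum at ωB97X-D/6-311+G(d,p)//B3LYP-D3(BJ)/def2-SVP in the gas phase. The step also has a reaction energy that comes to 20.8 kcal/mol in electronic energy between the separate, relaxed molecules of the two sides at ωB97X-D/6-311+G(d,p)//B3LYP-D3(BJ)/def2-SVP in the gas phase. In electronic energy in the gas phase, the change from B3LYP-D3(BJ)/def2-SVP to ωB97X-D/6-311+G(d,p)//B3LYP-D3(BJ)/def2-SVP raises the barrier, counted from the reactant at its lowest located minimum, by 4.3 kcal/mol.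

The remaining level differs in both functional and basis set. Its single point on the saddle point comes to a 59.3 kcal/mol barrier in electronic energy above the reactant at its lowest located minimum at M06-2X/6-31G(d)//B3LYP-D3(BJ)/def2-SVP in the gas phase. For the two sides, note a reaction energy that comes to 22.7 kcal/mol in electronic energy between the separate, relaxed molecules of the two sides at M06-2X/6-31G(d)//B3LYP-D3(BJ)/def2-SVP in the gas phase. In electronic energy in the gas phase, the change from B3LYP-D3(BJ)/def2-SVP to M06-2X/6-31G(d)//B3LYP-D3(BJ)/def2-SVP raises the barrier, counted from the reactant at its lowest located minimum, by 7.2 kcal/mol.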